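`CC(=O)[N-:5]/[N+:3](C)=[N:7]/C.c1csc([C:6]#[CH:4])c1>>CC(=O)[N:5]1[N:3](C)[N:7](C)[C:6](c2cccs2)=[CH:4]1`

`COC(=O)[N-:5]/[N+:3](C)=[N:7]/C.c1csc([C:6]#[CH:4])c1>>COC(=O)[N:5]1[N:3](C)[N:7](C)[C:6](c2cccs2)=[CH:4]1`

Read from left to right, both reactions drawn here are of one class: each is a 1,3-dipolar cycloaddition of an azimine to an alkyne.

The acetyl member and the methoxycarbonyl member share one alkyne, `[CH:4]#[C:6]c1cccs1`: a thiophene ring that carries an ethynyl group on the ring carbon next to sulfur. C6 is the alkyne carbon bonded to the ring, and C4 is the terminal carbon, which bears hydrogen. The two members also share the three-nitrogen chain of the azimine. N5 carries the formal negative charge, N3 carries the formal positive charge and a methyl group, and N7 carries a second methyl group and is double-bonded to N3.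

In both reactions two bonds form, N7-C6 and N5-C4, and no bond is drawn as breaking. N7-N3 drops to a single bond, and the triple bond C6-C4 becomes a double bond.

The one group that is changed stands on N5, an atom that gains a bond. It is attached to N5 through its carbonyl carbon, which bears a methyl group in the acetyl member and a methoxy group in the methoxycarbonyl member.

Each product is a neutral ring of five atoms, N5, N3, N7, C6 and C4, with no formal charges. The thiophene ring stands on C6, hydrogen on C4, a methyl group on each of N3 and N7, and the changed group on N5.

The geometries come from B3LYP-D3(BJ)/def2-SVP for both levels; a gap is called only where it is larger than 1.0 kcal/mol; every barrier below is an electronic energy in the gas phase; for either member a barrier is the height above the separated molecules.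

At M06-2X/def2-TZVP one finds a barrier of 12.6 kcal/mol for the acetyl member and of 11.3 kcal/mol for the methoxycarbonyl member: the methoxycarbonyl member has the lower barrier, by 1.3 kcal/mol.

At ωB97M-V/def2-TZVP the barrier is 11.4 kcal/mol for the acetyl member and 10.4 kcal/mol for the methoxycarbonyl member; with 1.0 kcal/mol between the two, the barriers are too close to call.

The change from M06-2X/def2-TZVP to ωB97M-V/def2-TZVP moves the acetyl member's barrier by -1.2 kcal/mol and the methoxycarbonyl member's by -0.9 kcal/mol; with its sign, as the methoxycarbonyl member's barrier less the acetyl member's, the gap reads -1.3 kcal/mol and then -1.0 kcal/mol: a move of 0.3 kcal/mol.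

Taking the counted pairs of the class together, 570 pairs of 377 reactions, a single barrier moves by a median of 1.0 kcal/mol, the gap of a pair by a median of 0.4 kcal/mol, signs left aside; eight of ten gaps stay within 0.8 kcal/mol; among the 402 pairs with a called gap at M06-2X/def2-TZVP the order is the same at ωB97M-V/def2-TZVP for 358, the other way round for none and too close to call for 44; the count takes in this pair too.

As for a further pair of this class, take the gap at M06-2X/def2-TZVP as the estimate of the gap at ωB97M-V/def2-TZVP, usually to within 0.8 kcal/mol; the barriers themselves move at least twice as far: 1.0 kcal/mol in the median against 0.4 kcal/mol; none of these numbers says how accurate either level is.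

For this pair the gap's move is 0.3 kcal/mol: within the 0.8 kcal/mol that covers eight cases of ten; the order of the two is called at M06-2X/def2-TZVP and too close to call at ωB97M-V/def2-TZVP.

How often such an estimate holds was counted on some computed cases of the class; for further cases it may hold less often.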